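Student: Which bonds change when this bicyclic adduct gives up dinitrogen, and how high is the barrier?

Tutor: Start with the groups on and next to the reacting atoms, which the drawing gives: `COC(=O)[C@@]1(OC(C)=O)C[C@H:2]2[CH:8]=[N:5][C@@H:3]1[N:1]=[N:7]2>>COC(=O)[C@@]1(OC(C)=O)C[CH:2]=[CH:8][N:5]=[CH:3]1.[N:7]#[N:1]`. As drawn, from left to right, this step is a retro-Diels-Alder loss of dinitrogen from the bicyclic adduct of an azine and an alkene.

The reactant is a bicycle whose two bridgehead carbons, C2 and C3, each bear one hydrogen. Three bridges of two atoms each join them. One bridge is the nitrogen pair N1 and N7, joined by a double bond, with N1 bonded to C3 and N7 bonded to C2. The second is C8 and N5, also joined by a double bond, with C8 bonded to C2 and N5 bonded to C3; C8 bears one hydrogen. The third is all carbon: a methylene group on C2 and, on C3, a quaternary carbon that carries a methyl ester group and an acetoxy group.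

Two bonds break: C2-N7 and N1-C3. N7-N1 rises to a triple bond, and that pair leaves as dinitrogen, `N#N`. The six-membered ring that stays, `COC(=O)[C@]1(OC(C)=O)[CH:3]=[N:5][CH:8]=[CH:2]C1`, holds five carbons and N5. In it C2-C8 rises to a double bond, C3-N5 rises to a double bond, and N5-C8 drops to a single bond. C2 now bears a hydrogen, the methylene group and C8; C3 bears a hydrogen, the quaternary carbon and N5.

On geometries from B3LYP-D3(BJ)/def2-SVP throughout: electronic energies in the gas phase, with barriers from the reactant at its lowest located minimum. At B3LYP-D3(BJ)/def2-SVP this step's barrier is 6.9 kcal/mol, at B3LYP-D3(BJ)/def2-TZVP 5.6 kcal/mol: a move by -1.3 kcal/mol. Its class, 376 steps computed alike, has a median of -1.3 kcal/mol for that change, with eight of ten from -1.5 kcal/mol to -1.1 kcal/mol: this step lies inside that span. For a next step of this class computed alike, add the class's median to its barrier at B3LYP-D3(BJ)/def2-SVP and allow 0.2 kcal/mol either way for the barrier at B3LYP-D3(BJ)/def2-TZVP: in the class itself that held for eight of ten or more of the steps. On this step itself the barrier at B3LYP-D3(BJ)/def2-SVP lies 1.3 kcal/mol from the one at B3LYP-D3(BJ)/def2-TZVP; the median added brings it to 5.6 kcal/mol, 0.0 kcal/mol away: within the allowance. This step is one of the 376 steps counted.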